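The reactant `C[C@H:6]1O[C@@:4]1(C)[N:3]=[C:2]=O` is a three-membered ring of C6, an oxygen atom and C4. C6 carries a methyl group and a hydrogen. C4 carries a methyl group and the nitrogen N3 of an isocyanate group, whose carbon C2 is double-bonded to N3 and to a terminal oxygen. The product `C[C@H:6]1O[C:4](C)=[N:3][C:2]1=O` is a five-membered ring made of C6, the ring oxygen, C4, N3 and C2. Reading one structure against the other, C4-C6 breaks and C6-C2 forms, while the ring oxygen stays attached to both of its carbons. C4-N3 rises to a double bond, N3-C2 drops to a single bond, and C2 remains a carbonyl carbon, now inside the ring. The reacting atoms C6, C4, N3 and C2 form a ring of four atoms at the transition state.

From the structures alone, the forecaster reasoned that cleaving the carbon-carbon bond of the small ring should be the costly part of the step. It reasoned that stretching this bond with the oxygen bridge intact would put positive character on C4 and negative character on C6. The lone pair of N3 was expected to feed the developing positive centre, and this donation should take away part of the cost. The forecaster pictured the opened chain from C6 through oxygen, C4 and N3 to C2 as a conjugated array in which C6 could curl onto C2. A single saddle point was therefore expected, with the cleavage coming first and the closure following on the descent, so that the path would run in two stages. The forecaster judged that the saddle point should sit roughly midway along the bond changes.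

Two conventions are needed for following the path: energies are given in electronic energy at B3LYP-D3(BJ)/def2-SVP in the gas phase, unless something else is named, and a barrier is counted from the minimum at the reactant end of the path, and by bond order is meant the Wiberg bond order in the IAO basis. Near the reactant end the thing to look at is the distance from C6 to its old partner C4 and to its new partner C2: at 6% of the stretch of the path in which the bonds change the electronic energy at B3LYP-D3(BJ)/def2-SVP in the gas phase is 43.1 kcal/mol above the minimum at the reactant end of the path, with C6-C2 at 2.36 Å (bond order 0.04), C4-C6 at 1.68 Å (0.83). Where along this stretch does the energy reach its top? In the calculation, the transition state lies at 41% of the stretch of the path in which the bonds change. The climb to that point comes out as a 59.9 kcal/mol barrier in electronic energy above the minimum at the reactant end of the path at B3LYP-D3(BJ)/def2-SVP in the gas phase. On the same geometries, the second level gives a 58.7 kcal/mol barrier in electronic energy above the minimum at the reactant end of the path at ωB97M-V/def2-TZVP//B3LYP-D3(BJ)/def2-SVP in the gas phase. As for the height, the blind forecast of 32.0 kcal/mol for the barrier in electronic energy above the minimum at the reactant end of the path at B3LYP-D3(BJ)/def2-SVP in the gas phase was 27.9 kcal/mol too low. Beyond the saddle point the same two distances from C6 are again what to look at: at 51% of the stretch of the path in which the bonds change the electronic energy at B3LYP-D3(BJ)/def2-SVP in the gas phase is 57.7 kcal/mol above the minimum at the reactant end of the path, with C6-C2 at 2.05 Å (bond order 0.43), C4-C6 at 1.92 Å (0.27). How the two bonds share the path can be read from where each passes its own midpoint. C4-C6 reaches half of its change at 38% of the stretch of the path in which the bonds change, and C6-C2 reaches half of its change at 54% of that stretch. The sequence: the blind forecast that C4-C6 would change before C6-C2 along the path has the numbers leaning in its favour: they put C4-C6 ahead, though not by enough on every measure for a firm call. The forecast that the path would run in two stages does not hold: the path has a single stage. On the location of the saddle point, the forecast that the transition state would be central holds: judged by how far the bond changes have come, the transition state is central.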